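`C[CH2:1][OH:7].C[C:8](C(F)F)=[O:3]`

Let us start with what the drawing gives us. C1 carries a methyl group, the oxygen O7 and the hydrogen H1, and O7 carries the hydrogen H7. Across from it, C8 carries a methyl group and a difluoromethyl group, and it is double-bonded to O3. We write the reaction out in full: `C[CH2:1][OH:7].C[C:8](C(F)F)=[O:3]>>C[CH:1]=[O:7].C[C@H:8](C(F)F)[OH:3]`.

The step drawn here, read from left to right, is an uncatalysed transfer of two hydrogens from an alcohol to a carbonyl group.

Now we read the changes off the two sides. The H1-C1 and O7-H7 bonds break. The new H1-C8 and H7-O3 bonds form. C1-O7 rises to a double bond, and C8-O3 drops to a single bond.

What should this cost? Both transfers were expected in one concerted step. The forecaster reasoned that a hydrogen passing between two carbons would demand a cyclic arrangement and would build up separated charge. It argued that no metal or acid would be there to organise the partners. One would expect the difluoromethyl group to help somewhat by making C8 more receptive to the incoming hydrogen. The forecaster judged that this help would go only part of the way.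

For the overall balance, the forecaster reasoned that trading a primary alcohol and a ketone for an aldehyde and a secondary alcohol would normally cost energy because an aldehyde carbonyl has fewer alkyl groups to stabilise it. It reasoned that the difluoromethyl group would destabilise the ketone carbonyl and favour its reduction. A contact between the product hydroxyl and a fluorine should add to this. The forecaster concluded that the step would release energy.

Now we need a convention for the energies. Unless something else is named, barriers are counted from the separated molecules and given in electronic energy, in the gas phase, at ωB97M-V/def2-TZVP//B3LYP-D3(BJ)/def2-SVP. On that count the calculation gives a 27.4 kcal/mol barrier at ωB97M-V/def2-TZVP//B3LYP-D3(BJ)/def2-SVP in the gas phase, in electronic energy, above the separated molecules. The blind forecast of 40.0 kcal/mol for the barrier in electronic energy above the separated molecules at ωB97M-V/def2-TZVP//B3LYP-D3(BJ)/def2-SVP in the gas phase proved 12.6 kcal/mol too high.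

The separated molecules are one starting point. The two partners also form a complex at the reactant end of the path, and from that minimum we find a 34.0 kcal/mol barrier at ωB97M-V/def2-TZVP//B3LYP-D3(BJ)/def2-SVP in the gas phase, in electronic energy, above the complex of the two partners. For the distance between these two zeros we turn to the level of the geometries. Counted from the complex of the two partners the barrier in electronic energy at B3LYP-D3(BJ)/def2-SVP in the gas phase is 11.5 kcal/mol higher than counted from the separated molecules. The depth of the complex is no sharp number here: in a double-zeta basis close partners borrow each other's basis functions, and that lowers both the complex and the transition state by a few kcal/mol against the separated molecules.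

Next we keep the same structures and change the method. Level after level on the same structures (the saddle point and the minima on both sides, from B3LYP-D3(BJ)/def2-SVP), the barrier in electronic energy above the separated molecules in the gas phase reads 18.3 kcal/mol at B3LYP-D3(BJ)/def2-SVP, 21.7 kcal/mol at B3LYP-D3(BJ)/6-31G(d), 23.7 kcal/mol at B3LYP-D3(BJ)/def2-TZVP, 26.5 kcal/mol at ωB97X-D/6-311+G(d,p) and 27.4 kcal/mol at ωB97M-V/def2-TZVP. We take the comparisons one at a time. From B3LYP-D3(BJ)/def2-SVP to B3LYP-D3(BJ)/6-31G(d)//B3LYP-D3(BJ)/def2-SVP the barrier, counted from the separated molecules, rises by 3.4 kcal/mol; both barriers are in electronic energy in the gas phase. Next, from B3LYP-D3(BJ)/def2-SVP to B3LYP-D3(BJ)/def2-TZVP//B3LYP-D3(BJ)/def2-SVP the barrier, counted from the separated molecules, rises by 5.4 kcal/mol; both barriers are in electronic energy in the gas phase. And for the third comparison, from B3LYP-D3(BJ)/def2-SVP to ωB97X-D/6-311+G(d,p)//B3LYP-D3(BJ)/def2-SVP the barrier, counted from the separated molecules, rises by 8.2 kcal/mol; both barriers are in electronic energy in the gas phase.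

Where does the step lead? The calculation assigns it a reaction energy of -2.2 kcal/mol at B3LYP-D3(BJ)/def2-SVP in the gas phase, in electronic energy, between the minima at the two ends of the path. We find a reaction energy of -3.2 kcal/mol at ωB97M-V/def2-TZVP//B3LYP-D3(BJ)/def2-SVP in the gas phase, in electronic energy, between the minima at the two ends of the path. The step also has a reaction energy of -4.2 kcal/mol at ωB97M-V/def2-TZVP//B3LYP-D3(BJ)/def2-SVP in the gas phase, in electronic energy, between the separate, relaxed molecules of the two sides. The blind forecast of -3.0 kcal/mol for the reaction energy in electronic energy between the separate, relaxed molecules of the two sides at ωB97M-V/def2-TZVP//B3LYP-D3(BJ)/def2-SVP in the gas phase proved 1.2 kcal/mol too high, which counts as a hit.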